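Let me set the drawing down before anything else: `CC(=O)[N-:8]/[N+:1](C)=[N:2]/C.CO/[CH:6]=[CH:5]/C>>CO[C@H:6]1[N:2](C)[N:1](C)[N:8](C(C)=O)[C@@H:5]1C`. The forecaster thought first of the acetyl group on N8. I pause there and name what I am looking at.

As drawn, from left to right, this step is a 1,3-dipolar cycloaddition of an azimine to an alkene.

Partner A is `C/[N:2]=[N+:1](\C)[N-:8]C(C)=O`, which bears N1, N2 and N8, and partner B is `C/[CH:5]=[CH:6]/OC`, which bears C5 and C6.

I read the atoms one at a time. N8 carries the acetyl group. N1 and N2 each carry a methyl group. C6 carries the methoxy group, and C5 carries a methyl group. Two new bonds must form: N2-C6 and N8-C5. N2-N1 drops to a single bond. C6-C5 drops to a single bond. The drawn product is a five-membered ring with three nitrogens in a row. That much I can commit to from the drawing alone.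

Back to the forecaster. It reasoned that the acetyl group would draw density from N8 and make N8 the electrophilic end of the dipole, but this is probably mistaken: the acetyl group stabilises the negative charge on N8, leaving N2 the likelier electrophilic end. It reasoned that C5 should be the nucleophilic end of the alkene, so N8 should pair with C5. The methoxy oxygen should cushion positive charge at C6, and N2-C6 could stay long with little penalty. The forecaster expected N8-C5 to be clearly the shorter of the two new bonds at the transition state.

The barrier came next. On the same premise about N8, the forecaster argued that pairing an electron-poor nitrogen end with an electron-rich alkene should lower the barrier. It assumed that the complex of the two partners would already have paid much of the entropic cost. The forecaster judged that the transition state should be central and sit midway between reactant and product. It expected the ring to be still open there.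

Now I turn to the calculation, and I take the geometry of the saddle point. The optimised structure has N2-C6 measuring 2.07 Å at the transition state.

The forecast of 2.45 Å for N2-C6 is 0.38 Å longer than the calculated value.

The other new bond comes in with N8-C5 measuring 2.06 Å.

The forecast of 2.05 Å for N8-C5 is 0.01 Å shorter than the calculated value and counts as a hit.

I set the two side by side: N2-C6 at the transition state, 2.07 Å, and N8-C5, 2.06 Å, are about the same. For scale, I also want the finished ring, which has N2-C6 measuring 1.42 Å at the product end of the path and N8-C5 measuring 1.47 Å.

Geometry is settled, so I move to energies. What follows is free energy (low modes after Grimme, 1 atm) at ωB97M-V/def2-TZVP on geometries from B3LYP-D3(BJ)/def2-SVP in the gas phase wherever nothing else is named, with each barrier counted from the complex of the two partners. The transition state computed for this step is the exo one; the endo one lies lower in energy. Endo and exo go by the alkene's methyl group here, and not by its ether group. Across the whole step I read a reaction energy in free energy (low modes after Grimme, 1 atm) between the minima at the two ends of the path at ωB97M-V/def2-TZVP//B3LYP-D3(BJ)/def2-SVP in the gas phase that comes to -27.9 kcal/mol. The climb to the saddle point is what I really want, and it comes out as a barrier of 26.9 kcal/mol in free energy (low modes after Grimme, 1 atm) above the complex of the two partners at ωB97M-V/def2-TZVP//B3LYP-D3(BJ)/def2-SVP in the gas phase.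

The blind forecast of 18.0 kcal/mol for the barrier in free energy (low modes after Grimme, 1 atm) above the complex of the two partners at ωB97M-V/def2-TZVP//B3LYP-D3(BJ)/def2-SVP in the gas phase lies 8.9 kcal/mol under the calculated value.

Where do the frontier orbitals sit? Partner A has the HOMO of partner A at -6.4 eV at B3LYP-D3(BJ)/def2-SVP and the LUMO of partner A at -2.1 eV at B3LYP-D3(BJ)/def2-SVP. Partner B has the HOMO of partner B at -6.0 eV at B3LYP-D3(BJ)/def2-SVP and the LUMO of partner B at 1.1 eV at B3LYP-D3(BJ)/def2-SVP. I compare the two possible pairings: the gap from the HOMO of partner B to the LUMO of partner A at B3LYP-D3(BJ)/def2-SVP, 3.9 eV, is smaller than the gap from the HOMO of partner A to the LUMO of partner B at B3LYP-D3(BJ)/def2-SVP, 7.5 eV.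

Next I need the electron count at the saddle point. Bond orders are Wiberg bond orders in the IAO basis and charges are IAO charges, at B3LYP-D3(BJ)/def2-SVP. Partner B has given up 0.13 e of charge at the transition state, and partner A has taken up 0.13 e of charge at the transition state.

What about the bonds themselves? The two new ones show N2-C6 with a bond order of 0.42 at the transition state and N8-C5 with a bond order of 0.41. Inside the dipole and the alkene I read N2-N1 with a bond order of 1.27 and C6-C5 with a bond order of 1.35.

I want progress, and bond orders alone do not give it to me. N2-C6 stands at 41% of its change in bond order, and N8-C5 stands at 42% of its change in bond order. The step has a synchronicity of 0.98 at the transition state.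

How far along is the saddle point as a whole? The two forming bonds have made 42% of their change in bond order on average at the transition state.

The blind forecast that the transition state would be central holds: this is a central transition state.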